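In `CC(=O)[N:7]=[S@@:6](c1c(F)c(F)c(F)c(F)c1F)[CH2:9][C:8](C)=[CH2:5]>>CC(=O)[N:7]([CH2:5][C:8](C)=[CH2:9])[S:6]c1c(F)c(F)c(F)c(F)c1F`, C5-N7 forms and C9-S6 breaks. The step drawn here, read from left to right, is a [2,3] rearrangement of an allyl sulfilimine to an N-allyl sulfenamide. On the left stands one neutral molecule, a sulfilimine whose sulfur S6 is a stereocentre as drawn. On the right stands one neutral molecule built from the same atoms, a sulfenamide whose sulfur is no stereocentre. The nitrogen-sulfur bond is drawn double in the reactant and single in the product. The reacting atoms run as one chain in the reactant, N7, S6, C9, C8, C5, and the new bond joins its two ends. The allyl unit is the three-carbon stretch C9, C8, C5, with a methyl group on its central carbon C8. In the reactant this unit is attached to sulfur through its methylene carbon C9, and C5 is the terminal alkene carbon. C8-C9 rises to a double bond, which makes C9 the terminal alkene carbon of the product; C5-C8 drops to a single bond, and C5 becomes the methylene carbon on nitrogen. The acetyl group sits on N7, which has two bonded neighbours in the reactant and three in the product. The pentafluorophenyl ring sits on S6, which has three bonded neighbours in the reactant and two in the product. The class is one in which one molecule becomes another; for both reaction energies the reactant side's energy is taken off the product side's: a difference between the reactant and the product, each at its lowest located minimum; geometries, harmonic frequencies and energies are all computed at B3LYP-D3(BJ)/def2-SVP in the gas phase. For this step the calculation gives a reaction energy of -36.3 kcal/mol in electronic energy and of -34.9 kcal/mol with zero-point energy: its correction is +1.4 kcal/mol. Zero-point energy is what vibrations hold even at absolute zero, and the correction is its change from the reactant side to the product side; as many molecules leave as entered, and what changes is how stiff the vibrations are. Over all 17,607 computed steps in which one molecule becomes another, whatever their class, none larger than 26 non-hydrogen atoms, the corrections have 0.0 kcal/mol as their median, and four in five of them lie from -0.9 kcal/mol to +1.9 kcal/mol; for a step whose class is not counted, that gives the rule by the count of molecules: the electronic reaction energy as it stands, margin 1.9 kcal/mol. Within the class, over 70 counted steps, the correction has its median at +1.1 kcal/mol; +0.6 kcal/mol to +1.3 kcal/mol holds four of five; this step's own correction lies over that range. The class's rule gives a further step's reaction energy with zero-point energy as its electronic reaction energy plus 1.1 kcal/mol, and its margin is 0.5 kcal/mol, that range's farthest reach from its median, which covers at least four in five of the counted steps; it is the correction's spread that the margin measures: how accurate the reaction energy is at this level is another matter. On this step the rule by the count of molecules adds nothing: -36.3 kcal/mol against -34.9 kcal/mol computed, 1.4 kcal/mol apart, inside the count's margin of 1.9 kcal/mol. The class's rule yields -36.3 kcal/mol plus 1.1 kcal/mol, that is -35.2 kcal/mol, and leaves 0.3 kcal/mol to the computed -34.9 kcal/mol: inside the class's margin of 0.5 kcal/mol; on this step the class's rule is the closer of the two; since the class's margin is the longer side of the class's range, a step beyond the end nearer the median can still lie inside that margin. The def2-SVP basis is too small for the bonds of oxidised sulfur. On the same geometries the more reliable ωB97M-V/def2-TZVP gives this step an electronic reaction energy of -27.6 kcal/mol.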